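What could the forecaster see, and what could it not? It had the drawing, the bonds that change, the level and the medium, and it had no number from the calculation. The reaction as drawn runs `CCC[C:1]([CH:4]=[CH2:3])=[CH2:2].FC(F)[CH:5]=[O:9]>>CCC[C:1]1=[CH:4][CH2:3][C@@H:5](C(F)F)[O:9][CH2:2]1`. As drawn, from left to right, this step is a hetero-Diels-Alder reaction of a diene with a heterodienophile. Partner A is `[CH2:3]=[CH:4][C:1](=[CH2:2])CCC`, which bears C1, C2, C3 and C4, and partner B is `[O:9]=[CH:5]C(F)F`, which bears C5 and O9.

Start with what the drawing settles. C1 carries the propyl chain and is joined to the methylene end C2 and to C4, and C4 is joined to the methylene end C3. C5 is the aldehyde carbon, it bears the difluoromethyl group, and O9 is its oxygen. Two bonds form, C3-C5 and C2-O9, and a ring of six atoms closes through C1, C4, C3, C5, O9 and C2. C4-C1 rises to a double bond, while C3-C4, C1-C2 and C5-O9 each drop to a single bond. The drawing leaves open how long the new bonds are at the saddle point and what the passage costs. Those are the things to be known.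

The forecaster reasoned that the two fluorines would draw electron density from the carbonyl and make C5 a good acceptor for a diene terminus. It reasoned that C3 would attack C5 and that the carbon-carbon bond would be the more developed at the transition state. The carbon-oxygen bond was thought to stay behind, with O9 still largely a carbonyl oxygen and C2 still largely a terminal alkene carbon. The forecaster expected the carbon-oxygen distance to stand clearly beyond the carbon-carbon distance. It reasoned that the fluorines would put the barrier below that of an unactivated carbonyl. It expected the lost translational and rotational freedom to add to the climb in free energy. The forecaster concluded that the ring would be far from formed and the transition state early.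

Now the tests, one at a time. How many stages does the path have? Along the path the bonds change in one stage.

What length does the carbon-carbon contact reach at the saddle point? The optimised structure has C3-C5 measuring 2.03 Å at the transition state. The forecast of 2.05 Å for C3-C5 turned out 0.02 Å too long, which counts as a hit. And the carbon-oxygen contact? Here the structure has C2-O9 measuring 2.12 Å. The forecast of 2.45 Å for C2-O9 turned out 0.33 Å too long. A length needs a yardstick, and the finished ring supplies one, with C3-C5 measuring 1.54 Å at the product end of the path and C2-O9 measuring 1.42 Å.

A length is one measure of a bond, and a sceptic wants a second. In what follows, by bond order is meant the Wiberg bond order in the IAO basis, by charge the IAO charge, at B3LYP-D3(BJ)/def2-SVP. The saddle point has C3-C5 with a bond order of 0.47 at the transition state and C2-O9 with a bond order of 0.31. The bonds of the starting molecules stand at C4-C1 with a bond order of 1.37, C3-C4 with a bond order of 1.43 and C1-C2 with a bond order of 1.49. The carbonyl shows C5-O9 with a bond order of 1.46. How much of the whole change has happened by then? C3-C5 stands at 47% of its change in bond order, and C2-O9 stands at 32% of its change in bond order. On average the two forming bonds stand at 39% of their change in bond order. As for the look of the saddle point, the blind forecast that the transition state would be early holds: this is an early transition state.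

What do the two carbonyl atoms carry along the way? The calculation starts from C5 with a charge of 0.23 e at the reactant end of the path and O9 with a charge of -0.34 e. Further on stand C5 with a charge of 0.12 e at the transition state and O9 with a charge of -0.45 e. Which pair of frontier orbitals stands nearer? The gap from the HOMO of partner A to the LUMO of partner B at B3LYP-D3(BJ)/def2-SVP, 4.5 eV, is smaller than the gap from the HOMO of partner B to the LUMO of partner A at B3LYP-D3(BJ)/def2-SVP, 7.0 eV.

That leaves the energies, and their setting has to be fixed beforehand. Here the setting, unless another is named: free energy (low modes after Grimme, 1 M), ωB97M-V/def2-TZVP//B3LYP-D3(BJ)/def2-SVP, the gas phase, with a barrier measured from the separated molecules. What does the whole step deliver between its two ends? The calculation arrives at a -17.7 kcal/mol reaction energy at ωB97M-V/def2-TZVP//B3LYP-D3(BJ)/def2-SVP in the gas phase, in free energy (low modes after Grimme, 1 M), between the separate, relaxed molecules of the two sides.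

What is paid to deform the two partners, and what comes back between them? The 23.1 kcal/mol of electronic energy to distort partner A, the 15.5 kcal/mol of electronic energy to distort partner B and the electronic interaction energy of -27.5 kcal/mol between them add up to the barrier of 11.1 kcal/mol in electronic energy above the separated molecules at B3LYP-D3(BJ)/def2-SVP in the gas phase.

One question remains, the height of the climb in free energy. The step has to pass a 33.6 kcal/mol barrier at ωB97M-V/def2-TZVP//B3LYP-D3(BJ)/def2-SVP in the gas phase, in free energy (low modes after Grimme, 1 M), above the separated molecules. The blind forecast of 29.0 kcal/mol for the barrier in free energy (low modes after Grimme, 1 M) above the separated molecules at ωB97M-V/def2-TZVP//B3LYP-D3(BJ)/def2-SVP in the gas phase turned out 4.6 kcal/mol too low.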